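The forecaster had the drawn structures, the list of bonds that change, and the level and medium of the calculation to come. It had no energy, no length and no bond order. In the naming used below, partner A is `[CH4:4]`, which bears C4 and H4, and partner B is `C[C:2]1(C)NC(C)(N)[C:1]1=O`, which bears C1 and C2.

What do the structures show? Partner B is a ring of four atoms: a nitrogen, the carbonyl carbon C1, the carbon C2 with its two methyl groups, and a further carbon that carries a methyl and an amino group. In the product the ring is open. C2-C1 breaks and C4-H4 breaks, while C4-C1 forms and C2-H4 forms. The methyl group of partner A ends up on the carbonyl carbon, and H4 ends up on C2, next to the nitrogen. The whole change is written `CC1(N)N[C:2](C)(C)[C:1]1=O.[CH4:4]>>CC(N)(N[CH:2](C)C)[C:1](=O)[CH3:4]`. The reacting atoms form a ring of four atoms at the transition state.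

How high should the barrier be? The forecaster reasoned that two sigma bonds give way and two arise within one small cyclic array, so that the intrinsic cost would be very high. It thought that partner A offers no polar and no pi assistance, and that its bond to hydrogen would be among the strongest there are. The forecaster argued that the opening of the small ring would take something off the barrier. It expected the carbonyl oxygen to take up developing charge at C1, and it expected the nitrogen lone pair to help C2. Even with these helps the forecaster expected a very high barrier.

What should the saddle point look like? The forecaster pictured a long forming bond between the two carbons, and it expected H4 to be shared between C4 and C2 with its old bond clearly stretched. The energy released on ring opening was thought to pull the transition state toward the reactant side. The forecaster judged that the reorganisation of the heavy atoms would be large, so it guessed a central transition state.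

Now the calculation, beginning with the geometry. The new carbon-carbon contact comes out as C4-C1 at 2.03 Å at the transition state, against C4-C1 at 1.51 Å at the product end of the path. On this distance, the blind forecast of 2.15 Å for C4-C1 at the transition state came out 0.12 Å too long, which counts as a hit.

The next question is the bond of H4 to its old carbon. The optimised saddle point has C4-H4 at 1.47 Å, where the starting complex has C4-H4 at 1.10 Å at the reactant end of the path. The blind forecast of 1.40 Å for C4-H4 at the transition state came out 0.07 Å too short, which counts as a hit.

The other two distances complete the ring of reacting atoms: the structure shows C2-H4 at 1.60 Å and C2-C1 at 2.01 Å. The motion across the saddle point has a single imaginary frequency of 1557i cm-1. Within it, of the stretching of the four forming and breaking bonds in the imaginary mode, C4-H4 makes up 53%, and of the stretching of the four forming and breaking bonds in the imaginary mode, C2-H4 makes up 46%.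

How far have the bonds come? A convention is needed here: charges are IAO charges and bond orders are Wiberg bond orders in the IAO basis, at B3LYP-D3(BJ)/def2-SVP. Bond by bond, C4-H4 stands at 72% of its change in bond order at the transition state, and C2-C1 stands at 59% of its change in bond order. For the two new bonds, C4-C1 stands at 39% of its change in bond order, and C2-H4 stands at 20% of its change in bond order. Over the whole set, the four forming and breaking bonds have made 48% of their change in bond order on average. As for the place of the saddle point on the path, the blind forecast that the transition state would be central holds: the saddle point is central.

Only the energies remain, and they too need their convention: energies are given in electronic energy at ωB97M-V/def2-TZVP//B3LYP-D3(BJ)/def2-SVP in the gas phase, unless something else is named, and a barrier is counted from the complex of the two partners. Between the ends of the path the calculation finds a reaction energy of -15.8 kcal/mol in electronic energy between the minima at the two ends of the path at ωB97M-V/def2-TZVP//B3LYP-D3(BJ)/def2-SVP in the gas phase. The climb to the saddle point comes out as a barrier of 82.1 kcal/mol in electronic energy above the complex of the two partners at ωB97M-V/def2-TZVP//B3LYP-D3(BJ)/def2-SVP in the gas phase. Set against that number, the blind forecast of 88.0 kcal/mol for the barrier in electronic energy above the complex of the two partners at ωB97M-V/def2-TZVP//B3LYP-D3(BJ)/def2-SVP in the gas phase came out 5.9 kcal/mol too high.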